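`c1cc[c:1]([O:4]/[CH:2]=[N:7]/C2CCCC2)cc1`

How high is the barrier of the step below, and how does that number vary with the kind of energy and the starting point of the count? In the reactant an unsubstituted phenyl ring is bonded through C1 to O4. O4 is bonded to C2, which carries one hydrogen and a double bond to N7, and N7 bears a cyclopentyl group. The reaction as drawn is `c1cc[c:1]([O:4]/[CH:2]=[N:7]/C2CCCC2)cc1>>c1cc[c:1]([N:7](C2CCCC2)[CH:2]=[O:4])cc1`. C1-N7 forms and C1-O4 breaks; O4-C2 rises to a double bond and C2-N7 drops to a single bond.

As drawn, from left to right, this step is a Chapman rearrangement.

The forecaster pictured N7 attacking C1 and the ring taking up negative charge. The forecaster reasoned that an unsubstituted phenyl ring would tolerate that charge poorly. It also judged that the angle of approach to C1 would be poor. The forecaster concluded that these two factors would govern the barrier. For the energy of the whole step, the product would gain a strong carbon-oxygen double bond. The forecaster mistook the carbon-oxygen bond to the ring for a weak one, though aryl carbon-oxygen bonds are strong, and assumed that it would give way to a conjugated carbon-nitrogen bond. The step should therefore run downhill.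

Energies are given in electronic energy at ωB97M-V/def2-TZVP//B3LYP-D3(BJ)/def2-SVP in the gas phase, unless something else is named, and a barrier is counted from the reactant at its lowest located minimum. The calculation finds a barrier in electronic energy above the reactant at its lowest located minimum at ωB97M-V/def2-TZVP//B3LYP-D3(BJ)/def2-SVP in the gas phase that comes to 43.5 kcal/mol. The blind forecast of 42.0 kcal/mol for the barrier in electronic energy above the reactant at its lowest located minimum at ωB97M-V/def2-TZVP//B3LYP-D3(BJ)/def2-SVP in the gas phase came out 1.5 kcal/mol too low, which counts as a hit.

Zero-point energy is the first term to enter, and it leaves a barrier in electronic energy with zero-point energy above the reactant at its lowest located minimum at ωB97M-V/def2-TZVP//B3LYP-D3(BJ)/def2-SVP in the gas phase that comes to 41.7 kcal/mol. The enthalpy of activation is the enthalpy of the saddle point minus the enthalpy of the reactant. This quantity appears as a barrier in enthalpy above the reactant at its lowest located minimum at ωB97M-V/def2-TZVP//B3LYP-D3(BJ)/def2-SVP in the gas phase that comes to 41.6 kcal/mol. Free energy comes next, with a barrier in free energy (harmonic, 1 atm) above the reactant at its lowest located minimum at ωB97M-V/def2-TZVP//B3LYP-D3(BJ)/def2-SVP in the gas phase that comes to 42.5 kcal/mol. The treatment of the low modes yields a barrier in free energy (low modes after Grimme, 1 atm) above the reactant at its lowest located minimum at ωB97M-V/def2-TZVP//B3LYP-D3(BJ)/def2-SVP in the gas phase that comes to 42.1 kcal/mol. The standard state gives two further figures, a barrier in free energy (harmonic, 1 M) above the reactant at its lowest located minimum at ωB97M-V/def2-TZVP//B3LYP-D3(BJ)/def2-SVP in the gas phase that comes to 42.5 kcal/mol and a barrier in free energy (low modes after Grimme, 1 M) above the reactant at its lowest located minimum at ωB97M-V/def2-TZVP//B3LYP-D3(BJ)/def2-SVP in the gas phase that comes to 42.1 kcal/mol.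

The starting point of the count is the remaining question. The minimum at the reactant end of the path is a starting point of its own, and from it the calculation has a barrier in electronic energy above the minimum at the reactant end of the path at ωB97M-V/def2-TZVP//B3LYP-D3(BJ)/def2-SVP in the gas phase that comes to 43.5 kcal/mol.

Now for where the step leads. The path ends with a -16.2 kcal/mol reaction energy in electronic energy between the minima at the two ends of the path at ωB97M-V/def2-TZVP//B3LYP-D3(BJ)/def2-SVP in the gas phase. A second figure is a -16.5 kcal/mol reaction energy in electronic energy between the minima at the two ends of the path at B3LYP-D3(BJ)/def2-SVP in the gas phase. The third is a -19.2 kcal/mol reaction energy in electronic energy between the separate, relaxed molecules of the two sides at ωB97M-V/def2-TZVP//B3LYP-D3(BJ)/def2-SVP in the gas phase. The blind forecast of -18.0 kcal/mol for the reaction energy in electronic energy between the separate, relaxed molecules of the two sides at ωB97M-V/def2-TZVP//B3LYP-D3(BJ)/def2-SVP in the gas phase came out 1.2 kcal/mol too high, which counts as a hit.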